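The forecaster could see the drawn structures and the bonds that change, and it could see no computed number at all. Here is the step it was handed, with the reacting atoms labelled: `C/[N:8]=[C:1](\C)[O:2][c:3]1ccccc1C(F)(F)F>>C[N:8]([C:1](C)=[O:2])[c:3]1ccccc1C(F)(F)F`. As drawn, from left to right, this step is a Chapman rearrangement.

On the left, the aryl ring is held through C3 to O2, O2 is bonded to C1, and C1 carries a methyl group and a double bond to N8, which carries the other methyl group. The trifluoromethyl group sits on the ring carbon next to C3. On the right, the same ring is held through C3 to N8, and C1 now has its double bond to O2. So C3-N8 forms and C3-O2 breaks, while O2-C1 rises to a double bond and C1-N8 drops to a single bond. The ring has moved from oxygen to nitrogen. How high is the barrier, how long are the two changing bonds at the transition state, and where on the way does that transition state stand?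

The forecaster pictured N8 attacking C3 as the bond to O2 stretched, with N8, C1, O2 and C3 held in one cyclic arrangement. The forecaster reasoned that the trifluoromethyl group would help the ring take up negative charge and that the barrier should come down for it. The forecaster judged that poor orbital overlap at the ring carbon would work against that help. It guessed one figure for the barrier on those two thoughts. The forecaster assumed that the cyclic arrangement would force C3-N8 and C3-O2 to similar lengths and that both would be stretched past a normal single bond. It guessed one length for each. The forecaster thought a strong release of energy would pull the transition state toward the reactant, and it thought the nature of a substitution at a ring carbon would pull toward the product. It concluded that both bonds would be roughly half made or half broken and that the transition state would be central.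

Now to the energies. What follows is electronic energy at ωB97X-D/def2-TZVP on geometries from B3LYP-D3(BJ)/def2-SVP in the gas phase wherever nothing else is named, with each barrier counted from the reactant at its lowest located minimum. Over the whole step the calculation has a reaction energy in electronic energy between the separate, relaxed molecules of the two sides at ωB97X-D/def2-TZVP//B3LYP-D3(BJ)/def2-SVP in the gas phase that comes to -17.5 kcal/mol. The climb comes out as a 37.9 kcal/mol barrier in electronic energy above the reactant at its lowest located minimum at ωB97X-D/def2-TZVP//B3LYP-D3(BJ)/def2-SVP in the gas phase. The blind forecast of 33.0 kcal/mol for the barrier in electronic energy above the reactant at its lowest located minimum at ωB97X-D/def2-TZVP//B3LYP-D3(BJ)/def2-SVP in the gas phase was 4.9 kcal/mol too low.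

On to the geometry of the saddle point. The breaking bond starts out as C3-O2 at 1.38 Å at the reactant end of the path and stands as C3-O2 at 1.64 Å at the transition state. The forecast of 1.95 Å for C3-O2 was 0.31 Å too long. The new bond ends up as C3-N8 at 1.43 Å at the product end of the path, and the saddle structure has C3-N8 at 1.79 Å at the transition state. For the forming bond, the forecast of 2.05 Å for C3-N8 was 0.26 Å too long.

A chemist also wants to know how the bonding is shared out at that point. The bond orders are of Wiberg's kind, in the IAO basis and the charges are IAO charges, at B3LYP-D3(BJ)/def2-SVP. Looking at the bonds that move the ring, the calculation has C3-N8 with a bond order of 0.54 at the transition state and C3-O2 with a bond order of 0.63. In the chain from O2 through C1 to N8 the optimised structure has O2-C1 with a bond order of 1.24 and C1-N8 with a bond order of 1.57. The nitrogen appears as N8 with a charge of -0.33 e at the reactant end of the path, then as N8 with a charge of -0.21 e at the transition state. The oxygen appears as O2 with a charge of -0.33 e at the reactant end of the path, then as O2 with a charge of -0.37 e at the transition state. Along the path the bonds change in one stage.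

How far have the bonds come? C3-N8 has covered 55% of the way to its product bond order at the transition state, and C3-O2 has covered 36% of the way to its product bond order. At the transition state, C3-N8 is further along than C3-O2. The two forming and breaking bonds have made 45% of their change in bond order on average at the transition state. As to the look of the transition state, the blind forecast that the transition state would be central holds: the transition state is central.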